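Notes on this step, for when I come back to it. Bonds to make and break, reading `O=C(C(F)(F)F)[C:8]#[N+:1][S-:2].CS(=O)(=O)/[N:3]=[CH:6]/C>>CS(=O)(=O)[N:3]1[S:2][N:1]=[C:8](C(=O)C(F)(F)F)[C@@H:6]1C`: C8-C6 forms and S2-N3 forms, and neither pair of atoms is joined on the left. C8-N1 is drawn as a triple bond on the left and as a double bond on the right. C6-N3 drops to a single bond.

The step drawn here, read from left to right, is a 1,3-dipolar cycloaddition of a nitrile sulfide to an imine. This way round is one of two ways in which these two partners could add; calculation alone does not settle which way such partners take in an experiment.

Now each molecule by itself. In `O=C(C(F)(F)F)[C:8]#[N+:1][S-:2]` the chain runs from C8 through N1 to S2, with a formal plus charge on N1 and a formal minus charge on S2. S2 is bonded to N1 alone, and C8 carries the trifluoroacetyl group. In `CS(=O)(=O)/[N:3]=[CH:6]/C` N3 and C6 are doubly bonded, N3 carries the methylsulfonyl group, and C6 carries a methyl group and one hydrogen. So C8 and S2 are the atoms that take on new neighbours, C6 and N3 respectively.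

The product as drawn holds a five-membered ring. In `CS(=O)(=O)[N:3]1[S:2][N:1]=[C:8](C(=O)C(F)(F)F)[C@@H:6]1C` the ring atoms run N3, S2, N1, C8, C6, so S2 stands between N1 and N3, and C6 stands between C8 and N3. The trifluoroacetyl group stays on C8, the methylsulfonyl group stays on N3, and the methyl group stays on C6.

What I want to pin down: how high is the climb, where on the path does the transition state lie, and how far have the forming bonds got there?

For everything below, unless something else is named, barriers are counted from the complex of the two partners and given in electronic energy, in the gas phase, at B3LYP-D3(BJ)/def2-SVP. Also, the bond orders are of Wiberg's kind, in the IAO basis.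

The atoms to watch are C8 with C6 and S2 with N3, and in the calculation the point at 25% of the stretch of the path in which the bonds change has an electronic energy at B3LYP-D3(BJ)/def2-SVP in the gas phase of 14.1 kcal/mol above the complex of the two partners, with 2.31 Å for C8-C6 (bond order 0.15), 2.82 Å for S2-N3 (0.10).

Where does the transition state lie? 40% of the stretch of the path in which the bonds change lies before the transition state.

How high is that transition state? The calculation finds a barrier of 16.1 kcal/mol in electronic energy above the complex of the two partners at B3LYP-D3(BJ)/def2-SVP in the gas phase. Beside it stands a barrier of 17.6 kcal/mol in electronic energy above the complex of the two partners at ωB97M-V/def2-TZVP//B3LYP-D3(BJ)/def2-SVP in the gas phase.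

How far have the two forming bonds got at the transition state? The two forming bonds have made 31% of their change in bond order at the transition state, on average: by that measure (under 40% early, over 60% late) it is early; where it lies on the way, in per cent of the stretch, is another measure.

Along the path the bonds change in one stage.

Beyond the transition state, the atoms to read are again C8 with C6 and S2 with N3: the point at 50% of the stretch of the path in which the bonds change has an electronic energy at B3LYP-D3(BJ)/def2-SVP in the gas phase of 13.8 kcal/mol above the complex of the two partners, with 1.87 Å for C8-C6 (bond order 0.58), 2.60 Å for S2-N3 (0.36).

From the point at 50% of that stretch the energy has 34.8 kcal/mol yet to fall to the minimum at the product end of the path. The step comes out with a -21.0 kcal/mol reaction energy in electronic energy between the minima at the two ends of the path at B3LYP-D3(BJ)/def2-SVP in the gas phase. With the geometries unchanged, a better level, ωB97M-V/def2-TZVP, gives this step a reaction energy of -33.5 kcal/mol.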